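In `CCO[C:9](=[O:2])[C@H:3](C)[Si:5](C)(C)C>>CCO/[C:9]([O:2][Si:5](C)(C)C)=[CH:3]/C`, a trimethylsilyl group sits on C3, the carbon next to the carbonyl carbon C9 of an ethyl ester. The step drawn here, read from left to right, is a 1,3-shift of a silyl group from carbon to oxygen. The reactant is an ethyl propanoate with the silyl group on its alpha carbon. C3 also carries a methyl group and one hydrogen, and it is a stereocentre with a defined configuration as drawn. C9 carries the ethoxy group and is doubly bonded to O2, and Si5 holds three methyl groups besides its bond to C3. The product is an open-chain ketene acetal: its alkene carbon C9 bears two oxygens, the ethoxy oxygen and O2, and O2 carries the trimethylsilyl group. The other alkene carbon, C3, bears the methyl group and the hydrogen, and it is no longer a stereocentre. Across the double bond, as drawn, the methyl group on C3 stands trans to the ethoxy group. On the product side the Si5-O2 bond is new, and the Si5-C3 bond is gone. C3-C9 rises to a double bond, and C9-O2 drops to a single bond. The geometries come from B3LYP-D3(BJ)/def2-SVP and stay the same at both levels; a reaction energy is the difference between the reactant and the product, each at its lowest located minimum; the comparison is of electronic energies in the gas phase. This step's reaction energy reads 3.3 kcal/mol at B3LYP-D3(BJ)/def2-SVP and 1.9 kcal/mol at ωB97M-V/def2-TZVP, a shift of -1.4 kcal/mol. For this class (203 counted steps), shifts run from -2.6 kcal/mol to -0.4 kcal/mol in eight cases of ten, with a median of -1.8 kcal/mol; this step is among those counted and lies inside that span. On a further step of the class, take 1.8 kcal/mol off the value at B3LYP-D3(BJ)/def2-SVP, and the result estimates that step's reaction energy at ωB97M-V/def2-TZVP, usually to within 1.4 kcal/mol (how far that span reaches from its median); what the margin covers is the shift's spread among the counted steps, not the error of either level. On this step: 3.3 kcal/mol less 1.8 kcal/mol gives 1.5 kcal/mol; at ωB97M-V/def2-TZVP the calculation gives 1.9 kcal/mol, 0.4 kcal/mol away, inside the margin.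

How often such an estimate holds was counted on some computed cases of the class; for further cases it may hold less often.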